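Two new bonds have to join `C[CH:2]=[N+:7]=[N-:8]` to `C/[CH:3]=[CH:1]/C1CCC1`: C2 and N8, the ends of the chain of C2, N7 and N8 in the one molecule, each take one of the carbons C1 and C3 of the double bond in the other. In the same step C2-N7 drops to a single bond, and C1-C3 drops to a single bond. No atom is lost, and the ring drawn in each product has five atoms: C2, N7, N8, C1 and C3.

Which carbon goes to which end? C1 bears the cyclobutyl group, C3 bears a methyl group, and C2 bears a methyl group of its own. The pairing can go two ways. One way forms C2-C1 and N8-C3, as drawn in `C[CH:2]=[N+:7]=[N-:8].C/[CH:3]=[CH:1]/C1CCC1>>C[C@H:2]1[N:7]=[N:8][C@H:3](C)[CH:1]1C1CCC1`. The other way forms C2-C3 and N8-C1, as drawn in `C[CH:2]=[N+:7]=[N-:8].C/[CH:3]=[CH:1]/C1CCC1>>C[C@@H:2]1[N:7]=[N:8][C@@H:1](C2CCC2)[C@@H:3]1C`. On paths 3 and 4 the cyclobutyl group ends up on the ring carbon with no nitrogen neighbour, and on paths 2 and 1 it ends up on a carbon bonded to N8.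

Each pairing comes in two forms, with the same bonds and different stereocentres as drawn. Path 3 leads to `C[C@H]1N=N[C@H](C)C1C1CCC1` and path 4 to `C[C@@H]1N=N[C@H](C)[C@H]1C1CCC1`. Path 2 leads to `C[C@@H]1[C@H](C)N=N[C@H]1C1CCC1` and path 1 to `C[C@H]1[C@H](C)N=N[C@@H]1C1CCC1`. Three questions are open for these four paths. How far have the new bonds come at each transition state? How high is each barrier? Do the reaction energies of the four products go with those barriers?

Take the new bonds of the pairing of C2 with C1. On all four paths the reacting atoms form a ring of five atoms at the transition state. The bond orders are of Wiberg's kind, in the IAO basis, at B3LYP-D3(BJ)/def2-SVP. Path 3 shows lengths of 2.30 Å for C2-C1 and 2.25 Å for N8-C3 at the transition state of path 3. On this path, C2-C1 has covered 34% of the way to its product bond order, and N8-C3 has covered 31% of the way to its product bond order. At the transition state of path 3, C2-C1 and N8-C3 are about equally far along. Path 4 makes the same pair of bonds, and its optimised structure shows lengths of 2.25 Å for C2-C1 and 2.29 Å for N8-C3 at the transition state of path 4. Here C2-C1 has covered 34% of the way to its product bond order, and N8-C3 has covered 29% of the way to its product bond order. C2-C1 and N8-C3 are about equally far along at the transition state of path 4.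

What of the pairing of C2 with C3? Path 2 shows lengths of 2.27 Å for C2-C3 and 2.28 Å for N8-C1 at the transition state of path 2. There C2-C3 has covered 35% of the way to its product bond order, and N8-C1 has covered 30% of the way to its product bond order. Path 1 shows lengths of 2.23 Å for C2-C3 and 2.33 Å for N8-C1 at the transition state of path 1. On this path, C2-C3 has covered 35% of the way to its product bond order, and N8-C1 has covered 29% of the way to its product bond order. Where do these four structures stand along their paths? The transition state is early in all four paths.

How high is each barrier? Unless something else is named, barriers are counted from the separated molecules and given in electronic energy, in the gas phase, at ωB97M-V/def2-TZVP//B3LYP-D3(BJ)/def2-SVP. Path 3 has a 17.2 kcal/mol barrier in electronic energy above the separated molecules at ωB97M-V/def2-TZVP//B3LYP-D3(BJ)/def2-SVP in the gas phase on path 3. Path 2 has a 16.6 kcal/mol barrier in electronic energy above the separated molecules at ωB97M-V/def2-TZVP//B3LYP-D3(BJ)/def2-SVP in the gas phase on path 2. Path 1 has a 15.7 kcal/mol barrier in electronic energy above the separated molecules at ωB97M-V/def2-TZVP//B3LYP-D3(BJ)/def2-SVP in the gas phase on path 1. Path 4 has a 15.2 kcal/mol barrier in electronic energy above the separated molecules at ωB97M-V/def2-TZVP//B3LYP-D3(BJ)/def2-SVP in the gas phase on path 4. Across the four paths the calculation finds a range of 2.0 kcal/mol between the lowest and the highest value of the barrier in electronic energy above the separated molecules at ωB97M-V/def2-TZVP//B3LYP-D3(BJ)/def2-SVP in the gas phase in the series.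

Do two paths that make the same bonds share a barrier? For the pairing of C2 with C1, the barrier in electronic energy above the separated molecules at ωB97M-V/def2-TZVP//B3LYP-D3(BJ)/def2-SVP in the gas phase on path 3, 17.2 kcal/mol, is higher than that on path 4, 15.2 kcal/mol. For the pairing of C2 with C3, the barrier in electronic energy above the separated molecules at ωB97M-V/def2-TZVP//B3LYP-D3(BJ)/def2-SVP in the gas phase on path 2, 16.6 kcal/mol, and that on path 1, 15.7 kcal/mol, are about the same.

What of path 1 and path 4, one from each pairing? The barrier in electronic energy above the separated molecules at ωB97M-V/def2-TZVP//B3LYP-D3(BJ)/def2-SVP in the gas phase of path 4 and that of path 1 lie 0.5 kcal/mol apart, which counts as about the same. Path 4 and path 1 lie too close to name a winner.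

Now the products. The four rings carry the same groups: two methyl groups and one cyclobutyl group. For these four rings, in rising order of the reaction energy in electronic energy between the separate, relaxed molecules of the two sides at ωB97M-V/def2-TZVP//B3LYP-D3(BJ)/def2-SVP in the gas phase: path 4, -42.5 kcal/mol, and path 1, -42.4 kcal/mol, about the same; path 3, -41.2 kcal/mol, and path 2, -40.5 kcal/mol, about the same. Does the reaction energy go along with the barrier here?

Among the four paths, in every pair that differs in both, the lower barrier in electronic energy above the separated molecules at ωB97M-V/def2-TZVP//B3LYP-D3(BJ)/def2-SVP in the gas phase goes with the lower reaction energy between the separate, relaxed molecules of the two sides.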